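`C[C:8](=[C:5](N)N)/[C:7](N)=[CH:2]\C`

We start with what sits on the four carbons that take part. C5 carries two amino groups. Its double-bond partner C8 carries a methyl group, C7 next to it carries one amino group, and C2, the other end of the chain of four, carries a methyl group and one hydrogen. Every one of these four carbons bears at least one substituent.

The reaction on the board is `C[C:8](=[C:5](N)N)/[C:7](N)=[CH:2]\C>>C[C:8]1=[C:7](N)[CH:2](C)[C:5]1(N)N`.

On the left, C5 is double-bonded to C8, C7 is double-bonded to C2, and a single bond joins C8 to C7. On the right the chain has closed on itself: the product carries a ring of four carbons with one double bond in it. The amino groups and the methyl groups stay on the carbons that held them. Four bonds are involved. C5-C2 forms, and it is the one new bond; none breaks. C5-C8 drops to a single bond, C7-C2 drops to a single bond, and C7-C8 rises to a double bond.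

What do we want to know from the path? Where along it does the transition state lie? How high does that transition state stand above the reactant end? How many stages does the path run in? Where does C5-C2 reach the midpoint of its change? And how do the two ends of the path stand against each other?

We take the path from the reactant end, and two conventions go up on the board. Unless something else is named, an energy here is an electronic energy at B3LYP-D3(BJ)/def2-SVP in the gas phase, and a barrier is counted from the minimum at the reactant end of the path. Charges are IAO charges and bond orders are Wiberg bond orders in the IAO basis.

The distance to watch is the gap between C5 and C2, the two ends of the chain. 2% into the stretch of the path in which the bonds change, the electronic energy at B3LYP-D3(BJ)/def2-SVP in the gas phase stands at 25.5 kcal/mol above the minimum at the reactant end of the path; C5-C2 is 2.77 Å long (bond order 0.08).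

Now we go looking for the top of the climb. The transition state lies at 56% of the stretch of the path in which the bonds change. What sort of transition state do we have, going by the bonds? Judged by how far the bond changes have come, the transition state is central.

How high is it? The calculation gives a barrier in electronic energy above the minimum at the reactant end of the path at B3LYP-D3(BJ)/def2-SVP in the gas phase that comes to 41.0 kcal/mol. Beside it stands a barrier in electronic energy above the minimum at the reactant end of the path at ωB97M-V/def2-TZVP//B3LYP-D3(BJ)/def2-SVP in the gas phase that comes to 43.1 kcal/mol.

Next, the number of stages. The path runs in one stage. And the new bond itself? C5-C2 reaches half of its change at 60% of the stretch of the path in which the bonds change.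

We look once more at the gap between C5 and C2. 75% into the stretch of the path in which the bonds change, the electronic energy at B3LYP-D3(BJ)/def2-SVP in the gas phase stands at 36.9 kcal/mol above the minimum at the reactant end of the path; C5-C2 is 2.00 Å long (bond order 0.65). At 75% of that stretch the path is not yet at its end: the energy there lies 23.6 kcal/mol above the minimum at the product end of the path. The step has a reaction energy of 13.3 kcal/mol in electronic energy between the minima at the two ends of the path at B3LYP-D3(BJ)/def2-SVP in the gas phase.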